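`C=[CH:7][C@@H:6](C)[C:3](C)=O`

I list the bonds. C3-H7 forms. C7-H7 breaks. C6-C3 breaks. C6-C7 rises to a double bond. That is the whole ledger, and I commit to it.

Now I look at the starting molecule, `C=[CH:7][C@@H:6](C)[C:3](C)=O`. C6 is the stereocentre. It carries a methyl group, the acetyl carbon C3 and the vinyl carbon C7. C7 holds H7 and is doubly bonded to a terminal methylene end. The hydrogen has to travel from C7 to C3. Between them stands C6. I count the reacting atoms: C3, H7, C7, C6. At the saddle point they form a ring of four atoms.

What comes out? C3 leaves with its oxygen, its methyl group and the new hydrogen: `C[CH:3]=O`. The rest keeps the old double bond at C7 and has a second one to C6: `C=[C:7]=[CH:6]C`. Two cumulated double bonds on one carbon. One molecule in, two molecules out.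

The saddle point and the minima on both sides of it were optimised at B3LYP-D3(BJ)/def2-SVP. Every other level is a single point on those structures. I need a convention for the energies: unless something else is named, an energy here is an electronic energy at B3LYP-D3(BJ)/def2-SVP in the gas phase, and a barrier is counted from the minimum at the reactant end of the path.

My questions are these. How high is the climb through this four-membered ring? What does each of the other levels make of it? And what does the dispersion term do?

The barriers come in the order of the level names, and the answer is that with the saddle point and the minima on both sides kept as optimised at B3LYP-D3(BJ)/def2-SVP, the barrier in electronic energy above the minimum at the reactant end of the path in the gas phase comes to 88.6 kcal/mol at B3LYP-D3(BJ)/def2-SVP, 88.2 kcal/mol at B3LYP/def2-SVP, 90.6 kcal/mol at M06-2X/def2-TZVP and 91.4 kcal/mol at ωB97M-V/def2-TZVP.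

Next I ask about the dispersion term alone. The calculation finds that at B3LYP-D3(BJ)/def2-SVP, in electronic energy, the D3(BJ) dispersion term moves the barrier, counted from the minimum at the reactant end of the path, by 0.4 kcal/mol, which counts as about the same.

Now the reaction energies. The geometry's own level has a reaction energy in electronic energy between the minima at the two ends of the path at B3LYP-D3(BJ)/def2-SVP in the gas phase that comes to 34.2 kcal/mol. Leaving the dispersion term out, I get a reaction energy in electronic energy between the minima at the two ends of the path at B3LYP/def2-SVP//B3LYP-D3(BJ)/def2-SVP in the gas phase that comes to 32.3 kcal/mol. The next level yields a reaction energy in electronic energy between the minima at the two ends of the path at M06-2X/def2-TZVP//B3LYP-D3(BJ)/def2-SVP in the gas phase that comes to 34.0 kcal/mol. Then comes a reaction energy in electronic energy between the minima at the two ends of the path at ωB97M-V/def2-TZVP//B3LYP-D3(BJ)/def2-SVP in the gas phase that comes to 35.0 kcal/mol.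

The shifts of the barrier remain, in the same order. For one of the two remaining levels, in electronic energy in the gas phase, the change from B3LYP-D3(BJ)/def2-SVP to M06-2X/def2-TZVP//B3LYP-D3(BJ)/def2-SVP raises the barrier, counted from the minimum at the reactant end of the path, by 1.9 kcal/mol. For the other, in electronic energy in the gas phase, the change from B3LYP-D3(BJ)/def2-SVP to ωB97M-V/def2-TZVP//B3LYP-D3(BJ)/def2-SVP raises the barrier, counted from the minimum at the reactant end of the path, by 2.7 kcal/mol.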